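The structure is `c1ccc(Nc2s[cH:2][c:6]([C:1](=[O:3])[NH:5][c:9]3c(N4CCNCC4)ccc[cH:4]3)[n:7]2)cc1`. At the far end a phenyl ring sits on an amino nitrogen, and that nitrogen is bonded to the thiazole carbon between sulfur and N7. Around the thiazole, C2 bears hydrogen and lies next to sulfur, while C6 lies between C2 and N7 and carries the carbonyl carbon C1. C1 is double-bonded to O3 and single-bonded to N5. N5 holds H5 and the aryl carbon C9, whose ring has a piperazine on one ortho carbon and C4, bearing hydrogen, on the other. The walk ends at C1-N5, the moving part. The motion is a turn about the carbon-nitrogen bond in an N-aryl amide. Start and end share this one drawing, with every bond kept. A neural network potential named OrbMol v2 provided both geometries and energies.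

A blind forecast came first; it saw the drawing, the kind of step and a note on the starting form, and no number. It took the start for the usual secondary amide arrangement, with C9 on the side of O3 and H5 pointing toward N7, where H5 could also lean to the basic piperazine nitrogen while the hydrogen on C4 sat by O3. Turning about C1-N5, it reasoned, broke the overlap between the nitrogen lone pair and the carbonyl, and the aryl group, already drawing on that lone pair, made this cheaper than in an alkyl amide, though the ortho piperazine weakened that help a little by twisting the ring. The loss of the contacts made by H5 added some cost back. At the end it placed H5 beside O3 with no hydrogen bond to gain, and it pressed the aryl group against the thiazole, forcing that ring to twist and perhaps the thiazole to turn. It judged this form dearer than in a simple anilide, having lost the contacts to N7 and the piperazine nitrogen. At the transition state it saw C1-N5 losing its partial double-bond character and stretching.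

The calculation ran from the start across the saddle point to the end. OrbMol v2 mimics ωB97M-V with def2-TZVPD. C9 and H5 trade places: C9 is on the side of O3 at the start, H5 at the end. The torsion angle O3-C1-N5-H5 is about 180° at the start, 125° at the transition state and about 15° at the end. The dihedral angle O3-C1-N5-C9 reads -104° at the saddle, against about 5° at the start and about -165° at the end. At the transition state both groups on N5 lean away from O3, one on each face of the carbonyl plane. C1-N5 is 1.43 Å at the saddle point, against 1.36 Å at the start and 1.36 Å at the end. For the axis at the transition state the forecast stood at 1.44 Å, 0.01 Å too long. The sum of the three bond angles at N5 is 360° at the start, about 340° in the transition structure and 360° at the end. H5···N7 goes from 2.2 Å through 2.8 Å in the transition state to 3.8 Å. The group joined through N5-C9 turns as well: the twist about N5-C9 (zero when flat) is about 5° at the start, about 35° in the transition state and about 50° at the end. On the thiazole side, the departure from flat about C1-C6 goes from about 5° through about 15° at the saddle to about 30°. Gas-phase electronic energy is meant, measured from the first minimum. The path from the start crosses a barrier of 16.8 kcal/mol. The path was traced from one initial conformer. On the barrier the forecaster offered 17.0 kcal/mol, which is 0.2 kcal/mol too high. The step ends 3.7 kcal/mol above its start, and the same saddle point gives a barrier of 13.1 kcal/mol for the way back. For the end minus the start the forecast stood at 7.0 kcal/mol, 3.3 kcal/mol too high. Only one of the two ways over the top was calculated.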